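`n1cc(n(c1C)CCSC(=S)[N:3]1[CH2:7][CH2:2][CH:1]([CH3:6])[CH2:4][CH2:5]1)[N+]([O-])=O`

A: This molecule holds an imidazole ring and a piperidine ring, joined by a chain. A ring nitrogen of the imidazole carries an ethylene link to a sulfur atom, and that sulfur sits on a thiocarbonyl carbon bonded to N3 of the piperidine. The imidazole also bears a methyl group and a nitro group.

B: Here it is: `n1cc(n(c1C)CCSC(=S)[N:3]1[CH2:7][CH2:2][CH:1]([CH3:6])[CH2:4][CH2:5]1)[N+]([O-])=O`

A: The moving part is the ring path C7-C2-C1-C4-C5-N3, and the methyl C6 rides on C1.

B: The motion is a piperidine ring passing out of its chair.

A: The chair is the one in which C6 on C1 is axial. Whether this chair is the lower of the two was not computed.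

B: Behind both energies and geometries stands a neural network potential, OrbMol v2.

A: The forecaster began at N3, whose lone pair spilled into the thiocarbonyl group and left that nitrogen nearly planar, and judged that this flattened end made ring distortion a little cheaper than in a plain cyclohexane. The same unit pressed the sulfur and the side chain against the equatorial hydrogens on C5 and C7, yet the forecaster held that this strain changed only modestly along the path, as the thiocarbonyl plane stayed fixed while the ring twisted. The forecaster then counted the axial methyl C6 as a penalty on the starting chair, from its contacts with the axial hydrogens on C5 and C7, somewhat weakened by the flattened nitrogen. Leaving the chair let that methyl swing outward toward a pseudo-equatorial position, and part of the penalty was released on the way up and in the twist-boat. Starting from the usual gaps for a cyclohexane ring, the forecaster took something off for the nitrogen end and for the relieved methyl contacts. The nitroimidazole side chain seemed remote, a source of small conformational noise, though gas-phase folding was allowed a slight effect.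

B: The ring sets out as a chair and ends as a twist-boat. At the saddle point the ring's puckering amplitude comes to 0.62 Å; it is 0.58 Å in the chair and 0.77 Å in the twist-boat.

A: The angle sum at N3 moves from about 360° through 360° at the saddle point to about 360°.

B: The scale is gas-phase electronic energy, from the starting form, except where stated.

A: The step carries a 5.8 kcal/mol barrier in electronic energy and a barrier of 6.4 kcal/mol in free energy at 298 K, Grimme's treatment of low modes. One initial conformer stands behind the barrier.

B: The guess of 9.0 kcal/mol for the barrier in electronic energy lay 3.2 kcal/mol too high.

A: The potential approximates ωB97M-V with def2-TZVPD.

B: Counted from the start, the final form is 3.0 kcal/mol higher in electronic energy. In free energy at 298 K the end lies at 3.2 kcal/mol against the start.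

A: The profile also holds 2.8 kcal/mol in electronic energy for the reverse step.

B: The guess for the end minus the start in electronic energy, 3.5 kcal/mol, lay 0.5 kcal/mol too high.

A: This is the first leg of a ring inversion; the way on to the other chair was not computed.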